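Which groups sit on the reacting atoms of `C/[N:6]=[N+:8](\C)[N-:9]c1cc(F)cc(F)c1.Br[C:3]#[CH:4]>>C[N:6]1[N:8](C)[N:9](c2cc(F)cc(F)c2)[CH:4]=[C:3]1Br`? N6 and N8 each carry a methyl group, and N9 carries the difluorophenyl ring. N8 bears the formal positive charge and N9 the formal negative charge. On the other molecule, C3 carries bromine and C4 carries hydrogen.

As drawn, from left to right, this step is a 1,3-dipolar cycloaddition of an azimine to an alkyne.

What must change in the drawn structures? The new bonds N6-C3 and N9-C4 form, and the product is a five-membered ring that holds all three nitrogens and both carbons. The triple bond C3-C4 drops to a double bond. N6-N8 drops to a single bond.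

How high should the barrier be, judged from the structures alone? The forecaster pictured the azimine as an electron-rich dipole. It reasoned that the bromine would polarize the alkyne and leave C4 as the electrophilic end. It assumed that the difluorophenyl group would temper the nucleophilicity of N9 somewhat. It expected a cost for distorting the linear alkyne and the bent dipole on the way to the transition structure.

How much energy should the step release? The forecaster reasoned that two new single bonds in place of two pi bonds would make the step clearly downhill. It thought that the product ring would enjoy no special stabilization. It expected the lost delocalization of the dipole and the chain of three singly bonded nitrogens to reduce the gain.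

How high is the barrier in the calculation? Energies are given in electronic energy at ωB97M-V/def2-TZVP//B3LYP-D3(BJ)/def2-SVP in the gas phase, unless something else is named, and a barrier is counted from the separated molecules. The calculation arrives at a barrier in electronic energy above the separated molecules at ωB97M-V/def2-TZVP//B3LYP-D3(BJ)/def2-SVP in the gas phase that comes to 14.8 kcal/mol. On the height of the climb, the blind forecast of 17.0 kcal/mol for the barrier in electronic energy above the separated molecules at ωB97M-V/def2-TZVP//B3LYP-D3(BJ)/def2-SVP in the gas phase came out 2.2 kcal/mol too high.

What happens when the count starts elsewhere? The two molecules also form a complex at the reactant end of the path. From that minimum the count yields a barrier in electronic energy above the complex of the two partners at ωB97M-V/def2-TZVP//B3LYP-D3(BJ)/def2-SVP in the gas phase that comes to 19.7 kcal/mol. Counted from the complex of the two partners the barrier in electronic energy at B3LYP-D3(BJ)/def2-SVP in the gas phase is 6.3 kcal/mol higher than counted from the separated molecules. One caution: in a basis of this size each partner borrows the other's basis functions once the two are close, which lowers the complex and the transition state by a few kcal/mol against the separated molecules (basis-set superposition).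

What does the level of theory do to the number? The geometries stay fixed while the method for the energy changes. The barrier in electronic energy above the separated molecules in the gas phase, always with the saddle point and the minima on both sides as optimised at B3LYP-D3(BJ)/def2-SVP, comes to 11.1 kcal/mol at B3LYP-D3(BJ)/def2-SVP, 14.6 kcal/mol at B3LYP-D3(BJ)/def2-TZVP, 13.4 kcal/mol at PBE0-D3(BJ)/def2-TZVP, 14.3 kcal/mol at ωB97X-D/def2-SVP and 14.8 kcal/mol at ωB97M-V/def2-TZVP. Each shift is taken against the level of the geometries. With one functional kept, in electronic energy in the gas phase, the change from B3LYP-D3(BJ)/def2-SVP to B3LYP-D3(BJ)/def2-TZVP//B3LYP-D3(BJ)/def2-SVP raises the barrier, counted from the separated molecules, by 3.5 kcal/mol. With a second functional, in electronic energy in the gas phase, the change from B3LYP-D3(BJ)/def2-SVP to PBE0-D3(BJ)/def2-TZVP//B3LYP-D3(BJ)/def2-SVP raises the barrier, counted from the separated molecules, by 2.3 kcal/mol. With the basis of the geometries kept, in electronic energy in the gas phase, the change from B3LYP-D3(BJ)/def2-SVP to ωB97X-D/def2-SVP//B3LYP-D3(BJ)/def2-SVP raises the barrier, counted from the separated molecules, by 3.2 kcal/mol.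

Where does the step lead? The step delivers a reaction energy in electronic energy between the separate, relaxed molecules of the two sides at ωB97M-V/def2-TZVP//B3LYP-D3(BJ)/def2-SVP in the gas phase that comes to -62.3 kcal/mol. The blind forecast of -38.0 kcal/mol for the reaction energy in electronic energy between the separate, relaxed molecules of the two sides at ωB97M-V/def2-TZVP//B3LYP-D3(BJ)/def2-SVP in the gas phase came out 24.3 kcal/mol too high. The path itself spans a reaction energy in electronic energy between the minima at the two ends of the path at ωB97M-V/def2-TZVP//B3LYP-D3(BJ)/def2-SVP in the gas phase that comes to -50.3 kcal/mol. The same pair of minima shows a reaction energy in electronic energy between the minima at the two ends of the path at B3LYP-D3(BJ)/def2-SVP in the gas phase that comes to -48.1 kcal/mol.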